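One partner, `CC/[CH:2]=[N+:9](/C)[CH2-:1]`, has three atoms in its reacting unit: C1, N9 and C2. C1 is a methylene end with two hydrogens and the formal negative charge. N9 carries the formal positive charge and a methyl group, and it is joined to C2 by a double bond. C2 carries one hydrogen and an ethyl group. The other partner, `CC(C)[C:6]#[CH:3]`, is a terminal alkyne: C3 carries one hydrogen, C6 carries an isopropyl group, and the two are joined by a triple bond. Each partner thus has one reacting carbon with a carbon group on it, C2 and C6, and one with hydrogens alone, C1 and C3.

The drawn product is `CC[C@H:2]1[N:9](C)[CH2:1][CH:3]=[C:6]1C(C)C`. Two bonds form, C2-C6 and C1-C3. The product holds a ring of five atoms, C2, C6, C3, C1 and N9, with the ethyl group on C2, the isopropyl group on C6 and the methyl group on N9. C2-N9 drops to a single bond, and the charges drawn on C1 and N9 are gone. C6-C3 is drawn as a double bond in the product.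

The step drawn here, read from left to right, is a 1,3-dipolar cycloaddition of an azomethine ylide to an alkyne.

Throughout this discussion, what follows is electronic energy at B3LYP-D3(BJ)/def2-SVP in the gas phase, with each barrier counted from the complex of the two partners, wherever nothing else is named. Likewise, the bond orders are of Wiberg's kind, in the IAO basis and the charges are IAO charges.

Where on the path does the transition state lie? The transition state comes at 27% of the stretch of the path in which the bonds change. How high does that point stand? The climb to it comes out as a 4.7 kcal/mol barrier above the complex of the two partners, in electronic energy at B3LYP-D3(BJ)/def2-SVP in the gas phase. Beside it stands a 6.0 kcal/mol barrier above the complex of the two partners, in electronic energy at ωB97M-V/def2-TZVP//B3LYP-D3(BJ)/def2-SVP in the gas phase.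

How far have the bond changes come at that point? Judged by how far the bond changes have come at the transition state, 19% on average (under 40% early, over 60% late), the transition state is early; the per cent of the stretch says where it lies on the way, which is another measure.

Do C2-C6 and C1-C3 change together, or does one lead the other? Along the path C1-C3 and C2-C6 change together. And which of the two new bonds has come further at the transition state? At the transition state, C1-C3 and C2-C6 are about equally far along.

Now consider the distance between C2 and C6, and that between C1 and C3. The point at 51% of the stretch of the path in which the bonds change has an electronic energy at B3LYP-D3(BJ)/def2-SVP in the gas phase of 3.6 kcal/mol below the complex of the two partners, with 2.22 Å for C2-C6 (bond order 0.51), 2.18 Å for C1-C3 (0.56).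

The same pairs of atoms, C2 with C6 and C1 with C3, are the ones to read again. The point at 98% of that stretch has an energy of -60.5 kcal/mol, with 1.64 Å for C2-C6 (bond order 0.93), 1.59 Å for C1-C3 (0.98).

The path goes on beyond the point at 98% of that stretch: the energy there is still 17.5 kcal/mol above the minimum at the product end of the path. The calculation gives a reaction energy that comes to -78.0 kcal/mol between the minima at the two ends of the path, in electronic energy at B3LYP-D3(BJ)/def2-SVP in the gas phase.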